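The forecaster thought of a four-centre exchange on seeing the two structures. Partner A is `N[CH:1]=[O:7]`, which bears C1 and O7, and partner B is `C=[CH:5][O:2]O`, which bears O2 and C5. Reading the drawings: C1 carries the amino group and is double-bonded to O7, while C5 is the inner vinyl carbon, singly bonded to O2, and O2 carries the hydroxyl group. In the product O7 bridges C5 and C1, and C1 carries the amino group, O7 and O2. The carbon-carbon double bond stays on C5 and the hydroxyl group stays on O2. So C1-O2 forms, O7-C5 forms, C5-O2 breaks and C1-O7 drops to a single bond.

The forecaster pictured the carbonyl group of partner A adding across the C5-O2 bond of partner B. It reasoned that all of this would happen in one motion through a quasi-square arrangement of C1, O7, C5 and O2. It argued that such an exchange would be costly because the forming and breaking bonds would lie nearly in one plane. It also expected C5 to pass between two oxygens with poor orbital overlap. The forecaster thought the amino group on C1 would help somewhat by easing positive character at that carbon. It mistakenly assumed that C5, which is in fact vinylic, had some allylic character that would help as well. It concluded that these aids should leave the cost of the exchange in place. The forecaster expected a nearly symmetric transition state. It guessed that C1-O2 and C5-O2 would share one common length. It expected the geometry to sit centrally between reactant and product.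

Now the calculation, starting with the overall course of the step. The path runs in one stage. The ring at the transition state holds four atoms: C1, O2, C5 and O7.

Take the new bond at C1. Its target is a C1-O2 distance of 1.41 Å at the product end of the path, and the optimised saddle point has a C1-O2 distance of 1.88 Å at the transition state. The forecast of 1.95 Å for C1-O2 was 0.07 Å too long, which counts as a hit.

Now the bond that is lost. Partner B starts with a C5-O2 distance of 1.37 Å at the reactant end of the path, and the saddle point has a C5-O2 distance of 1.77 Å at the transition state. The forecast of 1.95 Å for C5-O2 was 0.18 Å too long.

The remaining new bond closes the ring on the other side. The computed saddle point has an O7-C5 distance of 1.72 Å, and the path ends with an O7-C5 distance of 1.36 Å at the product end of the path.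

Lengths alone leave open how far each bond has come, so on to electronic structure. By bond order is meant the Wiberg bond order in the IAO basis, by charge the IAO charge, at B3LYP-D3(BJ)/def2-SVP. The saddle point carries a bond order of 0.37 for C1-O2 at the transition state, a bond order of 0.55 for O7-C5 and a bond order of 0.51 for C5-O2. The carbonyl bond stands at a bond order of 1.24 for C1-O7. The bond order of O7-C5 at the transition state, 0.55, is larger than that of C1-O2, 0.37. C1-O2 has covered 39% of the way to its product bond order at the transition state. O7-C5 has covered 53% of the way to its product bond order, and C5-O2 has covered 51% of the way to its product bond order. O7-C5 and C5-O2 are about equally far along at the transition state. On average the three forming and breaking bonds stand at 48% of their change in bond order at the transition state, with a synchronicity of 0.91 at the transition state. The blind forecast that the transition state would be central holds: the saddle point is central.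

Charge flow is worth a note for later use. Between the two molecules, partner A has given up 0.13 e of charge at the transition state, and partner B has taken up 0.13 e of charge at the transition state. On partner B the calculation starts with O2 with a charge of -0.18 e at the reactant end of the path and reaches O2 with a charge of -0.26 e at the transition state. For the frontier orbitals, the two pairings come with a gap of 6.9 eV from the HOMO of partner A to the LUMO of partner B at B3LYP-D3(BJ)/def2-SVP and a gap of 7.1 eV from the HOMO of partner B to the LUMO of partner A at B3LYP-D3(BJ)/def2-SVP.

Last the energy. Unless something else is named, an energy here is an electronic energy at ωB97M-V/def2-TZVP on geometries from B3LYP-D3(BJ)/def2-SVP in the gas phase, and a barrier is counted from the complex of the two partners. The step as a whole comes with a reaction energy in electronic energy between the minima at the two ends of the path at ωB97M-V/def2-TZVP//B3LYP-D3(BJ)/def2-SVP in the gas phase that comes to 3.0 kcal/mol. The climb to the saddle point is a barrier in electronic energy above the complex of the two partners at ωB97M-V/def2-TZVP//B3LYP-D3(BJ)/def2-SVP in the gas phase that comes to 67.3 kcal/mol. The blind forecast of 44.0 kcal/mol for the barrier in electronic energy above the complex of the two partners at ωB97M-V/def2-TZVP//B3LYP-D3(BJ)/def2-SVP in the gas phase was 23.3 kcal/mol too low.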